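At the ends of the triple bond in bromoacetylene, `Br[C:8]#[CH:7]`, C8 carries a bromine and C7 carries a hydrogen. The partner is boron trichloride, `Cl[B:4](Cl)[Cl:6]`, whose boron B4 carries three chlorines, one of them labelled Cl6. The product side is one molecule, `Cl[B:4](Cl)/[CH:7]=[C:8](/Br)[Cl:6]`. As drawn, from left to right, this step is a haloboration of an alkyne, boron and the halogen adding to one side over four centres.

Two new bonds stand in the product: C7-B4 and C8-Cl6. The bond B4-Cl6 is gone, and Cl6 passes from boron to the bromine-bearing carbon C8. The triple bond C7-C8 of the alkyne is a double bond in the product. C7 bears its hydrogen and a dichloroboryl group, and C8 bears two different halogens, bromine and chlorine. Across the double bond, B4 and Cl6 are drawn cis, with the bromine trans to B4.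

Only the level of the energy changes: the geometries are those of B3LYP-D3(BJ)/def2-SVP; electronic energies in the gas phase are used throughout; a reaction energy is the difference between the separate, relaxed molecules of the two sides. From B3LYP-D3(BJ)/def2-SVP to B3LYP-D3(BJ)/def2-TZVP this step's reaction energy goes from -26.5 kcal/mol to -24.5 kcal/mol, a shift of +2.0 kcal/mol. In this class, with 62 steps counted, the shift has a median of +3.1 kcal/mol, eight of ten from +2.4 kcal/mol to +4.0 kcal/mol; this step is among those counted and lies under that span. As to a further step of the class, the class's rule gives its reaction energy at B3LYP-D3(BJ)/def2-TZVP as the one at B3LYP-D3(BJ)/def2-SVP plus 3.1 kcal/mol, give or take 0.9 kcal/mol, that span's farthest reach from its median; it is the shift's spread that the margin measures: how near either level comes to the true value is another matter. This step by the rule: -26.5 kcal/mol plus 3.1 kcal/mol comes to -23.4 kcal/mol; the value computed at B3LYP-D3(BJ)/def2-TZVP is -24.5 kcal/mol; 1.1 kcal/mol apart, outside the margin.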